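As drawn, two groups stand on the reacting atoms of the reactant, `[CH2:1]=[C:8](OC)[O:4][CH2:9][C:6](=[CH2:5])C(C)(C)C`: a methoxy group on C8 and a tert-butyl group on C6. C8 also carries O4 and is doubly bonded to the methylene end C1, so this one carbon holds two oxygen atoms and a terminal double bond. C6 is doubly bonded to the methylene end C5 and singly bonded to the methylene carbon C9. O4 links the two parts of the molecule through its single bonds to C8 and C9. Read along the chain, the reacting atoms run C1, C8, O4, C9, C6, C5, with a carbon-carbon double bond at each end. C1, C5 and C9 each carry two hydrogen atoms and no substituent. The reactant contains no ring as drawn.

In one step, C1-C5 forms and O4-C9 breaks; C8-O4 rises to a double bond, C9-C6 rises to a double bond, C1-C8 drops to a single bond and C6-C5 drops to a single bond. At the transition state the six atoms C1, C8, O4, C9, C6 and C5 form a ring, and the shape of that ring is a boat.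

The product, `[CH2:9]=[C:6]([CH2:5][CH2:1][C:8](=[O:4])OC)C(C)(C)C`, is an isomer of the reactant and, like it, contains no ring as drawn. The methoxy group stays on C8, which is now the carbon of a methyl ester group, with O4 as its carbonyl oxygen. The tert-butyl group stays on C6, which now carries the terminal methylene carbon C9 through a double bond. C1 and C5 are two methylene links in the chain that joins the ester carbon C8 to C6.

For this reaction's class there is a card, counted over 33 reactions that we computed ourselves; as drawn, each is a Claisen-type [3,3]-sigmatropic rearrangement of an allyl vinyl or allyl aryl ether, sulfide or amine, and each has a path that joins its two ends; all of them are computed here along the path that passes through a boat-shaped saddle point, and start from a 2,5-disubstituted allyl vinyl ether. At ωB97M-V/def2-TZVP//B3LYP-D3(BJ)/def2-SVP in the gas phase, all energies are electronic; a barrier counts from the minimum at the reactant end of the path. The card's median barrier is 26.2 kcal/mol, and eight of ten of its barriers lie between 18.7 kcal/mol and 28.8 kcal/mol. As an estimate for a member left out, the median of the others has a mean absolute error of 2.9 kcal/mol; for 55% of the members it lies within two kcal/mol. Made without this reaction, the estimate is 26.2 kcal/mol. Calculated, the barrier is 28.8 kcal/mol. Among the card's barriers this one lies at the upper edge of the span that holds eight of ten. The estimate missed by 2.6 kcal/mol, too low; that is about as large as the card's mean error of 2.9 kcal/mol. At the saddle point, C1-C5: between 2.25 Å and 2.55 Å in eight of ten of the card's reactions, 2.48 Å by the card's estimate, 2.54 Å in the calculation; O4-C9: between 1.69 Å and 1.90 Å in eight of ten of the card's reactions, 1.83 Å by the card's estimate, 1.92 Å in the calculation. Judged by how far the bond changes have come, the transition state is early.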